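`CC(C)(C)O[C@@H:9]([CH:2]=[CH2:5])[O:7][C:3]#[N:8]`

Bonds to keep straight for this rearrangement: N8-C5 forms, and O7-C9 breaks. Two bonds of the allyl part trade places in the drawing: C9-C2 rises to a double bond, and C2-C5 drops to a single bond. In the cyanate part, C3-O7 rises to a double bond, and N8-C3 drops to a double bond. Whole thing as drawn: `CC(C)(C)O[C@@H:9]([CH:2]=[CH2:5])[O:7][C:3]#[N:8]>>CC(C)(C)O/[CH:9]=[CH:2]\[CH2:5][N:8]=[C:3]=[O:7]`.

Reading the reactant `CC(C)(C)O[C@@H:9]([CH:2]=[CH2:5])[O:7][C:3]#[N:8]`: C9 carries the tert-butoxy group, the vinyl group made of C2 and C5, and the cyanate oxygen O7. The cyanate nitrogen N8 is the free end of the chain through O7 and C3, and C5 is the free end of the vinyl group. Joining these two ends while O7 lets go of C9 gives the isocyanate `CC(C)(C)O/[CH:9]=[CH:2]\[CH2:5][N:8]=[C:3]=[O:7]`. At the saddle point the reacting atoms form a ring of six atoms: C9, C2, C5, N8, C3, O7.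

The saddle point and the minima on both sides were optimised at B3LYP-D3(BJ)/def2-SVP; all other levels are single points on those structures. Questions for myself: how high is the barrier at the geometry's own level, what does each of the other levels give for it, and by how much does each differ?

Convention before any energy: barriers are counted from the reactant at its lowest located minimum; unless something else is named they are given in electronic energy, in the gas phase, at B3LYP-D3(BJ)/def2-SVP.

For the barriers, keeping the structures of the saddle point and of the minima on both sides as B3LYP-D3(BJ)/def2-SVP gave them, the barrier in electronic energy above the reactant at its lowest located minimum in the gas phase is 8.0 kcal/mol at B3LYP-D3(BJ)/def2-SVP, 7.4 kcal/mol at B3LYP-D3(BJ)/6-31G(d), 16.9 kcal/mol at M06-2X/6-31G(d), 11.4 kcal/mol at PBE0-D3(BJ)/def2-SVP, 11.0 kcal/mol at ωB97X-D/6-311+G(d,p) and 11.6 kcal/mol at ωB97X-D/def2-TZVP.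

Now the reaction energies, same order of levels. At the geometry's own level the step comes with a -29.9 kcal/mol reaction energy in electronic energy between the separate, relaxed molecules of the two sides at B3LYP-D3(BJ)/def2-SVP in the gas phase. With the other basis set there is a -26.8 kcal/mol reaction energy in electronic energy between the separate, relaxed molecules of the two sides at B3LYP-D3(BJ)/6-31G(d)//B3LYP-D3(BJ)/def2-SVP in the gas phase. Next in line is a -22.9 kcal/mol reaction energy in electronic energy between the separate, relaxed molecules of the two sides at M06-2X/6-31G(d)//B3LYP-D3(BJ)/def2-SVP in the gas phase. Then comes a -31.8 kcal/mol reaction energy in electronic energy between the separate, relaxed molecules of the two sides at PBE0-D3(BJ)/def2-SVP//B3LYP-D3(BJ)/def2-SVP in the gas phase. The remaining two levels give a -27.7 kcal/mol reaction energy in electronic energy between the separate, relaxed molecules of the two sides at ωB97X-D/6-311+G(d,p)//B3LYP-D3(BJ)/def2-SVP in the gas phase and a -27.6 kcal/mol reaction energy in electronic energy between the separate, relaxed molecules of the two sides at ωB97X-D/def2-TZVP//B3LYP-D3(BJ)/def2-SVP in the gas phase.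

Finally the shifts of the barrier against the geometry's own level. Going from B3LYP-D3(BJ)/def2-SVP to B3LYP-D3(BJ)/6-31G(d)//B3LYP-D3(BJ)/def2-SVP, in electronic energy in the gas phase, moves the barrier, counted from the reactant at its lowest located minimum, by 0.5 kcal/mol, which counts as about the same. Going from B3LYP-D3(BJ)/def2-SVP to M06-2X/6-31G(d)//B3LYP-D3(BJ)/def2-SVP, in electronic energy in the gas phase, raises the barrier, counted from the reactant at its lowest located minimum, by 8.9 kcal/mol. Going from B3LYP-D3(BJ)/def2-SVP to PBE0-D3(BJ)/def2-SVP//B3LYP-D3(BJ)/def2-SVP, in electronic energy in the gas phase, raises the barrier, counted from the reactant at its lowest located minimum, by 3.4 kcal/mol. Going from B3LYP-D3(BJ)/def2-SVP to ωB97X-D/6-311+G(d,p)//B3LYP-D3(BJ)/def2-SVP, in electronic energy in the gas phase, raises the barrier, counted from the reactant at its lowest located minimum, by 3.0 kcal/mol. Going from B3LYP-D3(BJ)/def2-SVP to ωB97X-D/def2-TZVP//B3LYP-D3(BJ)/def2-SVP, in electronic energy in the gas phase, raises the barrier, counted from the reactant at its lowest located minimum, by 3.7 kcal/mol.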